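`C[Si-:2](C)[S@@H+:9]CCc1cc(F)cc(F)c1>>C[SiH:2](C)[S:9]CCc1cc(F)cc(F)c1`

`C[Si-:2](C)[S@@H+:9]CCc1c(F)c(F)c(F)c(F)c1F>>C[SiH:2](C)[S:9]CCc1c(F)c(F)c(F)c(F)c1F`

One class holds both reactions shown: taken from left to right as drawn, either one is a shift of a hydrogen from sulfur to silicon in the Lewis adduct of a silylene with a single thiol molecule, the second half of the insertion into the S-H bond, computed in the gas phase.

The 3,5-difluorophenyl member and the pentafluorophenyl member differ in a single group, the fluorinated phenyl ring. In the 3,5-difluorophenyl member, two ring carbons bear fluorine and the three others that do not carry the chain bear hydrogen; in the pentafluorophenyl member, all five of these ring carbons bear fluorine. On the left-hand side of each reaction stands one molecule with two formal charges. Its Si2 is negative and has three bonds, to two methyl groups and to S9. Its S9 is positive and has three bonds, to Si2, to the hydrogen H9 and to a chain of two methylene groups. On the right-hand side of each reaction stands one neutral molecule, with both formal charges gone. In both members, Si2-H9 is a new bond on the right-hand side and S9-H9 is lost. Si2 then has four bonds and S9 has two. The changed group occupies the same place on both sides of each reaction: it is bonded to the methylene carbon that is not bonded to S9. It therefore stands neither on an atom whose bonds change nor next to one, and two methylene carbons separate it from S9.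

The four numbers rest on the structures optimised at B3LYP-D3(BJ)/def2-SVP; right-hand side less left-hand side, taken between the reactant and the product, each at its lowest located minimum: that is either member's reaction energy; two reaction energies within 1.0 kcal/mol of each other are too close to call; otherwise the more negative one is named as the lower; only the level changes; the reaction energies stay electronic and in the gas phase.

The 3,5-difluorophenyl member has a reaction energy of -52.1 kcal/mol at B3LYP/def2-SVP, the pentafluorophenyl member one of -55.1 kcal/mol, so that the pentafluorophenyl member lies 3.0 kcal/mol lower.

Taken at B3LYP-D3(BJ)/def2-SVP, the reaction energy is -54.7 kcal/mol in the 3,5-difluorophenyl member's case and -55.2 kcal/mol in the pentafluorophenyl member's; the two differ by 0.5 kcal/mol: too close to call.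

Subtracting the 3,5-difluorophenyl member's reaction energy from the pentafluorophenyl member's gives the energy of a formal exchange: the pentafluorophenyl member's reaction forwards, the 3,5-difluorophenyl member's backwards.

On going from B3LYP/def2-SVP to B3LYP-D3(BJ)/def2-SVP the reaction energy of the 3,5-difluorophenyl member shifts by -2.6 kcal/mol, the one of the pentafluorophenyl member by -0.1 kcal/mol; with its sign, the difference is -3.0 kcal/mol before and -0.5 kcal/mol after the change, 2.5 kcal/mol apart.

The count for this class covers 123 pairs built from 117 reactions: a reaction energy shifts by 0.8 kcal/mol in the median, a difference by 1.1 kcal/mol (sizes only); eight in ten differences change by 2.2 kcal/mol at most; for the 53 pairs that can be ranked at B3LYP/def2-SVP, the ranking at B3LYP-D3(BJ)/def2-SVP is the same in 26, reversed in 5 and too close to call in 22; this pair is one of the pairs counted for the class.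

On a further pair from this class, take the difference as it stands at B3LYP/def2-SVP and use that value at B3LYP-D3(BJ)/def2-SVP: eight pairs out of ten stay within 2.2 kcal/mol; in 26 of the 53 ranked pairs the lower member stays the same; here the difference is no steadier than a single reaction energy, whose median shift is 0.8 kcal/mol against 1.1 kcal/mol; the counts compare one setting with the other and give no verdict on either level.

For this pair the rule is off by 2.5 kcal/mol, a miss outside the 2.2 kcal/mol that covers eight pairs in ten; the pentafluorophenyl member lies lower at B3LYP/def2-SVP, while at B3LYP-D3(BJ)/def2-SVP no lower member can be named.

How often such an estimate holds was counted on some computed cases of the class; for further cases it may hold less often.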